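`COc1cccc([B:4](C)[CH2:2][C:3]#[N:5])c1`

Look at the boron atom B4 in `COc1cccc([B:4](C)[CH2:2][C:3]#[N:5])c1`. What sits on it? A methyl group, a methoxyphenyl ring and the methylene carbon C2. C2 in turn carries the cyano group, with C3 joined to N5 by a triple bond. Now you can see both ends of the step: `COc1cccc([B:4](C)[CH2:2][C:3]#[N:5])c1>>COc1cccc([B:4](C)[N:5]=[C:3]=[CH2:2])c1`. What changes? Compare the two sides and you can read it off: the new bond B4-N5 forms and B4-C2 breaks. C2-C3, drawn single on the left, rises to a double bond on the right, and C3-N5, drawn triple on the left, stands double on the right. The methyl group and the ring sit on boron on both sides.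

The step drawn here, read from left to right, is a 1,3 shift of boron from carbon to nitrogen in alpha-boryl nitriles.

The saddle point of this step and the minima on both sides of it were optimised at B3LYP-D3(BJ)/def2-SVP. Every other level you meet here is a single point on those structures. What stays open for you? How high is the barrier at each level, how far do the numbers differ, and where does the product lie against the reactant? The setting, unless another is named: electronic energy, B3LYP-D3(BJ)/def2-SVP, the gas phase, with a barrier measured from the reactant at its lowest located minimum.

We take the shifts ahead of the barriers, one level at a time, as the calculation gives them. What does the first of the other levels do? In electronic energy in the gas phase, the change from B3LYP-D3(BJ)/def2-SVP to B3LYP/6-31G(d)//B3LYP-D3(BJ)/def2-SVP moves the barrier, counted from the reactant at its lowest located minimum, by 1.0 kcal/mol: the two values count as about the same. And the second? In electronic energy in the gas phase, the change from B3LYP-D3(BJ)/def2-SVP to B3LYP-D3(BJ)/6-31G(d)//B3LYP-D3(BJ)/def2-SVP moves the barrier, counted from the reactant at its lowest located minimum, by 0.4 kcal/mol: the two values count as about the same. The third? In electronic energy in the gas phase, the change from B3LYP-D3(BJ)/def2-SVP to B3LYP-D3(BJ)/def2-TZVP//B3LYP-D3(BJ)/def2-SVP raises the barrier, counted from the reactant at its lowest located minimum, by 1.5 kcal/mol. What about the fourth, with another functional in its name? In electronic energy in the gas phase, the change from B3LYP-D3(BJ)/def2-SVP to M06-2X/def2-TZVP//B3LYP-D3(BJ)/def2-SVP lowers the barrier, counted from the reactant at its lowest located minimum, by 2.4 kcal/mol. And the fifth? In electronic energy in the gas phase, the change from B3LYP-D3(BJ)/def2-SVP to PBE0-D3(BJ)/def2-SVP//B3LYP-D3(BJ)/def2-SVP lowers the barrier, counted from the reactant at its lowest located minimum, by 3.4 kcal/mol.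

And the barriers themselves, in the same order of levels? In the calculation, the barrier in electronic energy above the reactant at its lowest located minimum in the gas phase, always with the saddle point and the minima on both sides as optimised at B3LYP-D3(BJ)/def2-SVP, comes to 28.9 kcal/mol at B3LYP-D3(BJ)/def2-SVP, 29.9 kcal/mol at B3LYP/6-31G(d), 29.3 kcal/mol at B3LYP-D3(BJ)/6-31G(d), 30.4 kcal/mol at B3LYP-D3(BJ)/def2-TZVP, 26.5 kcal/mol at M06-2X/def2-TZVP and 25.5 kcal/mol at PBE0-D3(BJ)/def2-SVP.

Now the other end of the path: what separates the product from the reactant? The calculation finds a -6.0 kcal/mol reaction energy in electronic energy between the reactant and the product, each at its lowest located minimum at B3LYP-D3(BJ)/def2-SVP in the gas phase. Next comes a -4.2 kcal/mol reaction energy in electronic energy between the reactant and the product, each at its lowest located minimum at B3LYP/6-31G(d)//B3LYP-D3(BJ)/def2-SVP in the gas phase. Then you have a -2.4 kcal/mol reaction energy in electronic energy between the reactant and the product, each at its lowest located minimum at B3LYP-D3(BJ)/6-31G(d)//B3LYP-D3(BJ)/def2-SVP in the gas phase. The fourth value is a -3.9 kcal/mol reaction energy in electronic energy between the reactant and the product, each at its lowest located minimum at B3LYP-D3(BJ)/def2-TZVP//B3LYP-D3(BJ)/def2-SVP in the gas phase. You then read a -1.7 kcal/mol reaction energy in electronic energy between the reactant and the product, each at its lowest located minimum at M06-2X/def2-TZVP//B3LYP-D3(BJ)/def2-SVP in the gas phase. And the sixth value is a -5.3 kcal/mol reaction energy in electronic energy between the reactant and the product, each at its lowest located minimum at PBE0-D3(BJ)/def2-SVP//B3LYP-D3(BJ)/def2-SVP in the gas phase.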